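The forecaster had the structures in front of it, the bonds that change and the question that was asked. It had no number of the calculation: no energy, no length, no charge. The reaction as drawn is `C/[N:3]=[N+:7](\C)[N-:9]C(=O)C(F)(F)F.C[C:5](CC#N)=[CH2:2]>>C[N:3]1[N:7](C)[N:9](C(=O)C(F)(F)F)[C@:5](C)(CC#N)[CH2:2]1`.

The step drawn here, read from left to right, is a 1,3-dipolar cycloaddition of an azimine to an alkene.

Partner A is `C/[N:3]=[N+:7](\C)[N-:9]C(=O)C(F)(F)F`, which bears N3, N7 and N9, and partner B is `[CH2:2]=[C:5](C)CC#N`, which bears C2 and C5.

What can be read off the drawing? Partner A is a chain of three nitrogens. N3 at one end carries a methyl group and is joined to N7 by a double bond. N7 in the middle carries a second methyl group and the formal positive charge. N9 at the other end carries the formal negative charge and a trifluoroacetyl group. In partner B, C2 is the methylene end of the double bond, and C5 bears a methyl group and a cyanomethyl arm. N3-C2 and N9-C5 form. N3-N7 drops to a single bond, and C2-C5 drops to a single bond. The product is a five-membered ring of three nitrogens and two carbons. The cyano group stays as drawn on its arm.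

What would one expect from these structures alone? The forecaster reasoned that the unsymmetrical alkene would make the two forming bonds differ. It expected N3-C2 to be clearly the shorter one at the transition state because C2 carries no substituent. It expected N9-C5 to be the longer one because C5 carries a methyl group and a cyanomethyl arm. The forecaster guessed a length for each of the two on those lines. The forecaster thought that the trifluoroacetyl group would drain electron density from N9. That drain should slow the dipole somewhat. The forecaster judged that a nitrogen dipole of this kind should be reactive in itself. The guessed barrier would come from weighing that reactivity against the slowing. The transition state was expected to be central.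

What kind of path joins the two sides? The path runs in one stage. The saddle point on it has a single imaginary frequency of 294i cm-1.

How long are the forming bonds there? For the bond to the methylene end, the optimised structure has N3-C2 measuring 2.14 Å at the transition state. The forecast of 2.15 Å for N3-C2 was 0.01 Å too long, which counts as a hit. At the substituted end the calculation has N9-C5 measuring 2.19 Å. The forecast of 2.45 Å for N9-C5 was 0.26 Å too long. Side by side, N3-C2 at the transition state, 2.14 Å, is shorter than N9-C5, 2.19 Å. The imaginary mode involves the same pair: of the stretching of the two forming bonds in the imaginary mode, N3-C2 makes up 66%. The closed ring has N3-C2 measuring 1.46 Å at the product end of the path and N9-C5 measuring 1.50 Å.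

How high is the climb to that saddle point? Unless something else is named, an energy here is an electronic energy at B3LYP-D3(BJ)/def2-TZVP on geometries from B3LYP-D3(BJ)/def2-SVP in the gas phase, and a barrier is counted from the separated molecules. The transition state computed for this step is the endo one. The computed climb comes to a barrier of 13.8 kcal/mol in electronic energy above the separated molecules at B3LYP-D3(BJ)/def2-TZVP//B3LYP-D3(BJ)/def2-SVP in the gas phase. The blind forecast of 15.5 kcal/mol for the barrier in electronic energy above the separated molecules at B3LYP-D3(BJ)/def2-TZVP//B3LYP-D3(BJ)/def2-SVP in the gas phase was 1.7 kcal/mol too high, which counts as a hit. Over the whole step the calculation reports a -34.1 kcal/mol reaction energy in electronic energy between the separate, relaxed molecules of the two sides at B3LYP-D3(BJ)/def2-TZVP//B3LYP-D3(BJ)/def2-SVP in the gas phase.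

Which pair of frontier orbitals stands closer in energy? The gap from the HOMO of partner A to the LUMO of partner B at B3LYP-D3(BJ)/def2-SVP, 6.8 eV, is larger than the gap from the HOMO of partner B to the LUMO of partner A at B3LYP-D3(BJ)/def2-SVP, 4.9 eV.

Now charge and bond order. By bond order is meant the Wiberg bond order in the IAO basis, by charge the IAO charge, at B3LYP-D3(BJ)/def2-SVP. Between the two molecules at the saddle point, partner B has given up 0.09 e of charge at the transition state, and partner A has taken up 0.09 e of charge at the transition state.

How far have the bonds come at the saddle point? Among the forming bonds, the bond order of N3-C2 at the transition state, 0.38, is larger than that of N9-C5, 0.28. The bonds of the dipole and the alkene stand at a bond order of 1.35 for N3-N7 at the transition state and a bond order of 1.49 for C2-C5. Set against the two ends of the path, N3-C2 has made 38% of its change in bond order, and N9-C5 has made 31% of its change in bond order. On average the two forming bonds stand at 34% of their change in bond order. The blind forecast that the transition state would be central does not hold: the transition state is early. On the same geometries the more reliable ωB97M-V/def2-TZVP gives this step a reaction energy of -45.9 kcal/mol.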